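The case is drawn as `C1(CCOCC1)Nc1c(C(OCC)=O)c[n:1]c2c1cnn2C.C=C[CH2:6][Br:4]>>c1[n+:1](c2n(C)ncc2c(NC2CCOCC2)c1C(=O)OCC)[CH2:6]C=C.[Br-:4]`. In the substrate, one ring neighbour of N1 is a carbon bearing only hydrogen, and the carbon beyond it carries the ethyl ester group. The other neighbour of N1 is a ring-fusion carbon, bonded to a ring nitrogen that bears a methyl group. Para to N1 stands an amino group, whose nitrogen carries a saturated ring containing oxygen. In the allyl bromide, C6 carries Br4 and a vinyl group.

One bond forms, N1-C6, and one breaks, C6-Br4. Both reactants are neutral as drawn; the products are a cation, with the formal positive charge on N1, and bromide.

In kind, the step is an SN2 attack on an alkyl halide by the ring nitrogen of a pyridine-type ring.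

The forecaster reasoned that turning two neutral partners into a cation and an anion would have to be paid for almost entirely by internal electrostatics. The forecaster expected conjugation with the allylic double bond to lower the barrier. The forecaster argued that the amino group would make N1 a good nucleophile. It expected the ester group to withdraw some of that gain. It expected the methyl group near N1 to stand in the way of the allyl group and to lengthen the forming bond slightly. The forecaster concluded that the barrier should come from the balance of these effects. The forecaster pictured a late transition state with the carbon-bromine bond stretched and the forming bond fairly short.

The geometries come next. The allyl bromide has C6-Br4 of length 1.96 Å at the start of the path, and the cation has N1-C6 of length 1.49 Å at the end of the path. The structure between them has N1-C6 at 1.95 Å and C6-Br4 at 2.60 Å at the saddle. For the forming bond, the forecast of 2.05 Å for N1-C6 is 0.10 Å longer than the calculated value. The guess of 2.50 Å for C6-Br4 is 0.10 Å shorter than the calculated value.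

How strongly are the atoms bound in that structure? Here GFN2-xTB yielded the Wiberg bond orders and the charges. The calculation finds an N1-C6 bond order of 0.37 in the transition structure and a C6-Br4 bond order of 0.42.

Which partner gives up electrons? The substrate has given up charge at the transition state, and the allyl bromide has taken up charge at the saddle point.

How high is the step? OrbMol v2 (a neural network potential) supplied energies and structures. As to the energies, the scale is gas-phase free energy (298 K and 1 atm, low modes after Grimme), from the two partners' complex, where nothing else is named. The step comes out with a 33.8 kcal/mol barrier. The blind guess of 23.0 kcal/mol for the barrier lies 10.8 kcal/mol under the calculated value. The path began from one initial conformer. The potential was built to copy ωB97M-V in def2-TZVPD.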